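How high is the barrier to turning an amide about its carbon-nitrogen bond, and how do the barriers of a series of such molecules rank? The step, each time, is a turn around the carbon-nitrogen bond of an N-aryl amide. In every drawing the axis joins a carbonyl carbon to a nitrogen that holds a hydrogen and a carbon of an aromatic ring. The origin of both geometries and energies is OrbMol v2, which is a neural network potential. In `[C:4](=[O:2])([NH:3][c:5]1c(F)c(c(c(c1)F)N1C(c2cccc(c2C1=O)F)=O)F)c1[o:6]ccc1C`, compound P, C4 carries O2 and is bonded to a furan ring, at the carbon beside O6, with a methyl group on the next ring carbon. N3 holds H3 and C5, and C5 belongs to a benzene ring with fluorine atoms and a fluorinated phthalimide group, attached through its nitrogen. At the start C5 of compound P stands on the side of O2, and at the end H3 does. C4-N3 of compound P is 1.38 Å at the start, 1.44 Å in the transition structure and 1.38 Å at the end. At the saddle point the contact H3···O6 of compound P comes to 3.3 Å; it is 2.2 Å at the start and 3.8 Å at the end. In `c1c(ccc2n1cc([C:8]([NH:12][c:11]1nocc1)=[O:10])[n:9]2)-c1ncccc1`, compound Q, C8 carries O10 and is bonded to the five-membered part of a fused bicyclic ring system, at the carbon beside N9; a pyridine ring hangs from the six-membered part. N12 holds H12 and C11, and C11 belongs to an isoxazole ring. The side of O10 of compound Q is held by C11 at the start and by H12 at the end. C8-N12 of compound Q reads 1.44 Å in the transition structure, against 1.36 Å at the start and 1.37 Å at the end. At the start H12···N9 of compound Q is 2.3 Å, at the saddle point 3.5 Å, at the end 3.9 Å. A turn about N12-C11 of compound Q comes with the motion. In `[NH:13]([C:16](=[O:18])[c:17]1ccnc(-c2ccc(Cl)c(Cl)c2)c1)[c:14]1occn1`, compound R, C16 carries O18 and is bonded to C17 of a pyridine ring, which also bears a dichlorophenyl group. N13 holds H13 and C14, and C14 belongs to an oxazole ring, between its oxygen and its nitrogen. At the start C14 of compound R stands on the side of O18, and at the end H13 does. The group joined through N13-C14 of compound R turns as well, and a turn about C16-C17 of compound R comes with the motion. These molecules differ in more than the groups beside the axis. C16-N13 of compound R reads 1.45 Å in the transition state, against 1.38 Å at the start and 1.38 Å at the end. The zero is the first minimum, with gas-phase electronic energy. The computation returns a barrier of 16.1 kcal/mol for compound P. A single starting conformer stands behind each barrier. The same treatment assigns a 21.8 kcal/mol barrier for compound Q and a climb of 10.9 kcal/mol to the saddle point for compound R. One saddle point was located for each molecule, and more may exist. Counted from the start, the final form of compound P is 6.8 kcal/mol higher, and the end of compound Q lies 9.1 kcal/mol above the start. OrbMol v2 imitates ωB97M-V with def2-TZVPD. End minus start of compound R is 0.6 kcal/mol, too little to call one the lower. From the lowest barrier to the highest the order is compound R, compound P, compound Q.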